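`N[N@H+:5](/[N:6]=[CH:8]\[CH2-:1])[CH3:2]`

The two bonds to watch, one to make and one to break, are C1-C2 and C2-N5, in this reaction: `N[N@H+:5](/[N:6]=[CH:8]\[CH2-:1])[CH3:2]>>N[NH:5]/[N:6]=[CH:8]\[CH2:1][CH3:2]`. This step is classed by the bonds that change in it: a carbon-carbon bond forms and a carbon-nitrogen bond breaks; the other members are steps that start from one molecule, taken from a public data set and computed anew, that share this pattern. In the steps of one class the same bonds change and the same ones share an atom; the members have at most 10 non-hydrogen atoms.

The reactant is a single open-chain molecule with no ring, neutral overall and carrying two opposite formal charges. The positive charge sits on N5, which has four different neighbours: one hydrogen, an amino group, the methyl carbon C2 and N6. The negative charge sits on C1, a methylene end. C1 is attached to C8, C8 bears one hydrogen, and C8 is double-bonded to N6, which links the chain back to N5. As drawn, C1 and N5 stand on the same side of that carbon-nitrogen double bond. Counting along the chain, C1, C8, N6, N5 and C2 are five atoms in a row, with the methylene at one end and the methyl carbon at the other. In the step, C2-N5 breaks and C1-C2 forms. The product has no formal charges: C1 and C2 make up a new ethyl group on C8, and N5 bears its hydrogen, the amino group and N6.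

Both barriers count from the minimum at the reactant end of the path, at B3LYP-D3(BJ)/def2-SVP in the gas phase, with geometries and harmonic frequencies of that level; in this class one molecule passes through the saddle point. A barrier with zero-point energy is the electronic barrier plus the change in the energy that vibrations retain at absolute zero. The electronic barrier of this step, 35.5 kcal/mol, becomes 32.9 kcal/mol with zero-point energy: the correction amounts to -2.6 kcal/mol. 135 steps of the class are counted: their median correction is -1.7 kcal/mol, and four of five run from -2.8 kcal/mol to -1.0 kcal/mol; this step's correction lies inside that range. On a further step of the class take 1.7 kcal/mol off the electronic barrier and keep a margin of 1.1 kcal/mol: that held in at least four of five counted steps. Checked on this step itself: 33.8 kcal/mol from the rule, 32.9 kcal/mol from the calculation, a distance of 0.9 kcal/mol, inside the margin. This step's electronic barrier is better taken from ωB97M-V/def2-TZVP, which on the same geometries gives 43.5 kcal/mol.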